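In `C[C:4]1=[C:7](C2CCCC2)[CH2:1][S:2](=O)(=O)[CH2:5]1>>C[C:4]([C:7](C1CCCC1)=[CH2:1])=[CH2:5].O=[S:2]=O`, the bonds that have to be broken are C1-S2 and C5-S2, and the bonds that have to be made are new double bonds at C1-C7 and C4-C5, at the cost of the double bond at C7-C4. The step drawn here, read from left to right, is a cheletropic loss of sulfur dioxide from a 3-sulfolene to a diene.

The reactant is a five-membered ring of four carbon atoms and one sulfur atom, read round as C1, S2, C5, C4, C7. S2 bears two doubly bonded oxygen atoms, and its other two bonds run to the methylene carbons C1 and C5. The ring holds one carbon-carbon double bond, C7-C4, drawn between the two ring carbons that are not attached to sulfur. C4 carries a methyl group and C7 a cyclopentyl group, and neither atom carries a hydrogen. The two methylene carbons therefore have different neighbours: C1 is attached to the carbon with the cyclopentyl group, and C5 to the carbon with the methyl group. Beyond S2 and its ring carbon, each of C1 and C5 bears two hydrogen atoms and no substituent. The oxygen atoms on S2, the methyl group and the cyclopentyl group hold no bond that changes. The ring is gone in the products: the diene is an open chain with C1 and C5 as methylene ends and a single bond at C7-C4, while S2 keeps its two oxygen atoms and bears no carbon, as sulfur dioxide.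

On geometries from B3LYP-D3(BJ)/def2-SVP throughout: electronic energies in the gas phase, with barriers from the reactant at its lowest located minimum. Between M06-2X/def2-TZVP and ωB97M-V/def2-TZVP this step's barrier moves by +2.2 kcal/mol: from 33.9 kcal/mol to 36.1 kcal/mol. Its class, 477 steps computed alike, has a median of +2.1 kcal/mol for that change, with eight of ten from +1.7 kcal/mol to +2.7 kcal/mol: this step lies inside that span. The barrier at M06-2X/def2-TZVP with the class's median added came within 0.6 kcal/mol of the barrier at ωB97M-V/def2-TZVP in eight of ten or more of these steps: allow for as much on a next step of the class. On this step itself 33.9 kcal/mol with the median added gives 36.0 kcal/mol, 0.1 kcal/mol from the 36.1 kcal/mol at ωB97M-V/def2-TZVP: within that allowance.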